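`Nn1c(S)nnc1Cc1c2c([s:7][c:1]1[NH:3][C:6]([CH3:2])=[O:5])CCCC2`

The bond C6-N3 is the part that moves in `Nn1c(S)nnc1Cc1c2c([s:7][c:1]1[NH:3][C:6]([CH3:2])=[O:5])CCCC2`. The motion is a turn about the carbon-nitrogen bond in an N-aryl amide. On one side of this bond, carbon C6 carries the carbonyl oxygen O5 and the methyl carbon C2. On the other side, nitrogen N3 carries the hydrogen H3 and the ring carbon C1. C1 belongs to a thiophene ring and sits beside the ring sulfur S7. A cyclohexene ring is fused to the far edge of the thiophene. The carbon next to C1 holds a methylene bridge to a triazole ring, which bears an amino group on a ring nitrogen and a thiol group on a ring carbon. Coordinates and energies were produced by a neural network potential named OrbMol v2. The start and the end share one drawing, and no bond forms or breaks along the path, which leaves the arrangement in space open.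

Which neighbour of N3 lies on the side of O5 at each end of the turn? The side of O5 is held by C1 in the starting form and by H3 in the final form. The torsions follow the turn through its three points. In the starting form the torsion O5-C6-N3-H3 is about -170°, at the top of the barrier 61°, in the final form about -5°, and the torsion O5-C6-N3-C1 moves from about -5° through -61° at the top of the barrier to about -175°. How do C1 and H3 pass the carbonyl plane on the way? At the top of the barrier C1 and H3 straddle the carbonyl plane and lean toward O5. Does N3 keep its bonds in one plane during the turn? In the starting form the sum of the three bond angles at N3 is 359°, at the top of the barrier about 330°, in the final form 359°. Does the moving bond stretch, and what happens to the other bonds at C6? In the starting form C6-N3 is 1.37 Å, at the top of the barrier 1.46 Å, in the final form 1.38 Å. C6-O5 stands at 1.20 Å at the top of the barrier, against 1.22 Å in the starting form and 1.21 Å in the final form. At the top of the barrier C6-C2 comes to 1.50 Å; it is 1.51 Å in the starting form and 1.51 Å in the final form. Does the thiophene ring hold its place against the nitrogen, or does it swing? The group joined through N3-C1 turns as well. The departure from flat about N3-C1 is about 5° in the starting form, about 90° at the top of the barrier and about 70° in the final form. The potential approximates ωB97M-V/def2-TZVPD.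

How much energy does the top cost, and do the two ends lie level? The energies belong to the same three points on this single path. Barriers start from the first minimum, as gas-phase electronic energy. The path begins with a climb of 18.7 kcal/mol to the saddle point. The path was traced from one initial conformer. The step ends 4.9 kcal/mol above its start, leaving a return barrier of 13.8 kcal/mol. Only one of the two paths over the top was calculated.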